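Where between its two ends does the transition state of the following step lie? The reaction as drawn is `Clc1cc[nH:1]c(=[S:2])c1.[OH2:5]>>Clc1cc[n:1]c([SH:2])c1.[OH2:5]`. The step drawn here, read from left to right, is a tautomerisation by a 1,3-proton shift over one relay molecule. Partner A is `[S:2]=c1cc(Cl)cc[nH:1]1`, which bears N1, S2 and H1, and partner B is `[OH2:5]`, which bears O5 and H5.

Reading across the arrow, four bonds change: H1-O5 forms, S2-H5 forms, H1-N1 breaks and O5-H5 breaks. The ring of partner A has six atoms, one of them nitrogen. N1 is bonded to the ring carbon that carries S2, and the chlorine stands on the ring atom opposite N1. On the left, H1 sits on N1 and H5 on O5; on the right, the former H1 sits on O5 and the former H5 on S2. Partner B thus enters with H5 and leaves with H1 in its place, so O5 is the atom through which both hydrogens pass.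

The drawn structures leave several matters open. How long are the four bonds at the saddle point? How far has each one come? Do the two bonds at H1 move as a pair? And which partner gives up electrons to the other?

The saddle point shows lengths of 1.06 Å for H1-O5 and 1.66 Å for S2-H5 and 1.53 Å for H1-N1 and 1.22 Å for O5-H5 at the transition state. For comparison, the bonds that break start from an H1-N1 distance of 1.04 Å at the reactant end of the path and an O5-H5 distance of 0.98 Å, and the bonds that form arrive at an H1-O5 distance of 0.99 Å at the product end of the path and an S2-H5 distance of 1.36 Å. A common scale for four different bonds is the change in bond order. Charges are IAO charges and bond orders are Wiberg bond orders in the IAO basis, at B3LYP-D3(BJ)/ma-def2-SVP (with p functions on hydrogen).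

At H1, H1-N1 has covered 78% of the way to its product bond order at the transition state, and H1-O5 has covered 77% of the way to its product bond order. H1-N1 and H1-O5 are about equally far along at the transition state, and along the path H1-O5 and H1-N1 change together. At H5, O5-H5 has covered 46% of the way to its product bond order at the transition state, and S2-H5 has covered 47% of the way to its product bond order. The two hydrogens can now be set beside each other: H1-N1 is further along than O5-H5 at the transition state, and H1-O5 is further along than S2-H5 at the transition state. On average the four forming and breaking bonds stand at 62% of their change in bond order at the transition state, and this is a late transition state. The shape of the whole path is a separate matter. The path runs in one stage, with a synchronicity of 0.83 at the transition state.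

That leaves the flow of electrons between the partners. The frontier orbitals offer one view of it: the gap from the HOMO of partner B to the LUMO of partner A at B3LYP-D3(BJ)/ma-def2-SVP (with p functions on hydrogen), 6.7 eV, is smaller than the gap from the HOMO of partner A to the LUMO of partner B at B3LYP-D3(BJ)/ma-def2-SVP (with p functions on hydrogen), 7.4 eV. The charges at the saddle point offer another: partner B has given up 0.04 e of charge at the transition state, and partner A has taken up 0.04 e of charge at the transition state. For O5, the calculation sets O5 with a charge of -0.73 e at the reactant end of the path beside O5 with a charge of -0.60 e at the transition state. For N1, the same comparison sets N1 with a charge of -0.17 e at the reactant end of the path beside N1 with a charge of -0.27 e at the transition state.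

Only now comes the question of height. Unless something else is named, barriers are counted from the complex of the two partners and given in free energy (low modes after Grimme, 1 M), in a conductor-like polarizable continuum model of water, at ωB97M-V/def2-TZVP//B3LYP-D3(BJ)/ma-def2-SVP (with p functions on hydrogen); the geometries were optimised in that medium too. In the calculation, with the saddle point and the minima on both sides kept as optimised at B3LYP-D3(BJ)/ma-def2-SVP (with p functions on hydrogen), the barrier in free energy (low modes after Grimme, 1 M) above the complex of the two partners in a conductor-like polarizable continuum model of water comes to 14.4 kcal/mol at B3LYP-D3(BJ)/ma-def2-SVP (with p functions on hydrogen), 14.7 kcal/mol at B3LYP-D3(BJ)/def2-TZVP, 14.6 kcal/mol at M06-2X/def2-TZVP, 16.0 kcal/mol at ωB97X-D/def2-TZVP and 15.2 kcal/mol at ωB97M-V/def2-TZVP. The computed end of the step comes with a reaction energy of 4.9 kcal/mol between the minima at the two ends of the path, in free energy (low modes after Grimme, 1 M) at ωB97M-V/def2-TZVP//B3LYP-D3(BJ)/ma-def2-SVP (with p functions on hydrogen) in a conductor-like polarizable continuum model of water.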